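`C=C(C)[N:9]1[O:2][CH:8]1O`

I start with the ring in which the bonds change. It has three atoms: N9, O2 and C8. In `C=C(C)[N:9]1[O:2][CH:8]1O` each of the three is bonded to the other two. N9 also carries the isopropenyl group. C8 carries a hydroxyl group and one hydrogen.

Now the product, `[H]/[O+]=[CH:8]\[N:9](C(=C)C)[O-:2]`. I compare it atom by atom. C8-O2 breaks. O2 stays on N9 and bears a negative formal charge. The hydroxyl oxygen on C8 is drawn with a double bond to C8 and a positive formal charge. The isopropenyl group is untouched. So the small ring opens at one edge, and nothing is added or removed. One bond is cut, and the charges are redrawn around C8. At the saddle point the reacting atoms still form a ring of three atoms.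

I need a convention before any energy: barriers are counted from the minimum at the reactant end of the path; unless something else is named they are given in electronic energy, in the gas phase, at B3LYP-D3(BJ)/def2-SVP. The saddle point and the minima on both sides were optimised there. Every other level is a single point on those geometries.

What is open? How high is the climb for cutting this one edge of the ring? How does the number move when the level changes and the geometries stay? Where does the open form lie against the closed one?

I take the barrier. For this ring opening, on the geometries optimised at B3LYP-D3(BJ)/def2-SVP, the saddle point's and those of the minima on both sides, the barrier in electronic energy above the minimum at the reactant end of the path in the gas phase comes to 41.7 kcal/mol at M06-2X/def2-TZVP, 38.6 kcal/mol at ωB97M-V/def2-TZVP and 35.3 kcal/mol at B3LYP-D3(BJ)/def2-SVP.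

Next the reaction energies, level by level, beginning with the geometry's own. The calculation gives a reaction energy of -12.6 kcal/mol in electronic energy between the minima at the two ends of the path at B3LYP-D3(BJ)/def2-SVP in the gas phase. For the next functional it gives a reaction energy of -6.2 kcal/mol in electronic energy between the minima at the two ends of the path at M06-2X/def2-TZVP//B3LYP-D3(BJ)/def2-SVP in the gas phase. For the third it gives a reaction energy of -6.7 kcal/mol in electronic energy between the minima at the two ends of the path at ωB97M-V/def2-TZVP//B3LYP-D3(BJ)/def2-SVP in the gas phase.

Now the shifts of the barrier against the geometry's own level, one functional and then the other. For this saddle point, going from B3LYP-D3(BJ)/def2-SVP to M06-2X/def2-TZVP//B3LYP-D3(BJ)/def2-SVP, in electronic energy in the gas phase, raises the barrier, counted from the minimum at the reactant end of the path, by 6.4 kcal/mol. Then the other single point: going from B3LYP-D3(BJ)/def2-SVP to ωB97M-V/def2-TZVP//B3LYP-D3(BJ)/def2-SVP, in electronic energy in the gas phase, raises the barrier, counted from the minimum at the reactant end of the path, by 3.3 kcal/mol.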